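Notes for later, azide plus alkyne. On the left stands an azide on an aromatic ring that also carries a cyano group, and beside it a small alkyne with a methyl group at one end and a hydrogen at the other. The whole step as drawn: `N#Cc1cccc([N:3]=[N+:9]=[N-:7])c1.C[C:4]#[CH:5]>>C[c:4]1[n:7][n:9][n:3](-c2cccc(C#N)c2)[cH:5]1`.

Reading the labels: N3 is the azide nitrogen bonded to the aromatic ring, N9 is the middle nitrogen with the formal plus charge, and N7 is the terminal nitrogen with the formal minus charge. The cyano group sits meta to N3 on the ring. In the alkyne, C4 carries the methyl group and C5 carries the hydrogen, and the triple bond joins the two.

The product is drawn with a five-membered ring. Going round it, N3 is bonded to N9, N9 to N7, N7 to C4, C4 to C5 and C5 back to N3. So two bonds form, N3-C5 and N7-C4. N3 keeps its aromatic ring, C4 keeps its methyl group and C5 keeps its hydrogen. The cyano group stays on its ring carbon on both sides, and every atom on the left is found again on the right.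

The step drawn here, read from left to right, is a 1,3-dipolar cycloaddition of an azide to an alkyne.

Two things are open: where the top of the path lies and how high it stands. Conventions for these notes: unless something else is named, an energy here is an electronic energy at B3LYP-D3(BJ)/def2-SVP in the gas phase and a barrier is counted from the complex of the two partners. Also, by bond order is meant the Wiberg bond order in the IAO basis, by charge the IAO charge. Along the path the bonds change in one stage.

Look at the pairs N3 and C5, and N7 and C4, on the climb. The point at 25% of the stretch of the path in which the bonds change has an electronic energy at B3LYP-D3(BJ)/def2-SVP in the gas phase of 19.6 kcal/mol above the complex of the two partners, with 2.28 Å for N3-C5 (bond order 0.21), 2.21 Å for N7-C4 (0.24).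

Where does the transition state lie? The transition state lies at 31% of the stretch of the path in which the bonds change.

How high does it stand? The climb comes out as a barrier of 20.0 kcal/mol above the complex of the two partners, in electronic energy at B3LYP-D3(BJ)/def2-SVP in the gas phase. Next to it stands a barrier of 24.5 kcal/mol above the complex of the two partners, in electronic energy at ωB97M-V/def2-TZVP//B3LYP-D3(BJ)/def2-SVP in the gas phase.

How far have the forming bonds come at that transition state? The two forming bonds have made 23% of their change in bond order at the transition state, on average: by that measure (under 40% early, over 60% late) it is early; where it lies on the way, in per cent of the stretch, is another measure.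

Now N3-C5 and N7-C4 again, on the far side of the transition state. The point at 96% of the stretch of the path in which the bonds change has an electronic energy at B3LYP-D3(BJ)/def2-SVP in the gas phase of 42.6 kcal/mol below the complex of the two partners, with 1.52 Å for N3-C5 (bond order 1.11), 1.39 Å for N7-C4 (1.23).

The point at 96% of that stretch is not the path's end: its energy stands 21.9 kcal/mol above the minimum at the product end of the path. The calculation gives a -64.5 kcal/mol reaction energy between the minima at the two ends of the path, in electronic energy at B3LYP-D3(BJ)/def2-SVP in the gas phase.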